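The bonds that have to be made and broken can be read off this reaction: `N/[CH:1]=[N:7]\O[C:8](O)=[O:9]>>N[CH:1]1[O:9][C:8]2(O)O[N:7]21`. A class here gathers steps in which the same bonds change; in this step a carbon-nitrogen bond forms, a carbon-oxygen bond forms, a carbon-nitrogen double bond becomes a single bond and a carbon-oxygen double bond becomes a single bond; its fellow members are steps that start from one molecule, from two public data sets, recomputed here. The sorting looks at the changing bonds and at which of them share an atom, at nothing beyond in the molecule; the members hold up to 8 non-hydrogen atoms.

C8-N7 and C1-O9 are the two bonds to make. C8-O9 drops to a single bond, and C1-N7 drops to a single bond. The starting molecule is an open chain that runs from C1 through N7 and a bridging oxygen to C8 and ends at O9, with a double bond at each end of the chain. C1 carries one hydrogen and an amino group, and it is double-bonded to N7. N7 bears the bridging oxygen, which leads on to C8. C8 is the carbon of a carbonic acid unit: it holds the bridging oxygen, a hydroxyl group and O9, the carbonyl oxygen. At the saddle point the reacting atoms C1, N7, C8 and O9 form a ring of four atoms. The product is a fused bicycle, with a four-membered ring of C1, O9, C8 and N7 and a three-membered ring of C8, N7 and the bridging oxygen, the two rings sharing the new C8-N7 bond. C1 now bears its hydrogen, the amino group, N7 and O9, and C8 bears three oxygens and N7.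

Gas phase, electronic energies, barriers from the minimum at the reactant end of the path; the geometries come from B3LYP-D3(BJ)/def2-SVP. From M06-2X/def2-TZVP to ωB97M-V/def2-TZVP this step's barrier goes from 61.1 kcal/mol to 59.5 kcal/mol: by -1.6 kcal/mol. For that change the class's median is -1.5 kcal/mol over 36 steps computed alike; eight of ten lie between -2.5 kcal/mol and -0.4 kcal/mol; this step lies inside that span. Take the barrier at M06-2X/def2-TZVP of a next step computed alike and add the median of its class; the barrier at ωB97M-V/def2-TZVP should lie within 1.1 kcal/mol of that: eight of ten or more of the counted steps lay inside. This step's own barriers, 61.1 kcal/mol at M06-2X/def2-TZVP and 59.5 kcal/mol at ωB97M-V/def2-TZVP, differ by 1.6 kcal/mol; with the median added the sum reads 59.6 kcal/mol and misses by 0.1 kcal/mol: within the allowance. This step belongs to the 36 steps counted.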